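In `C1[CH2:6][CH:9]1[CH2:5][CH:4]=[O:2]>>C1[CH:6]=[CH:9]1.[OH:2][CH:4]=[CH2:5]`, O2-H6 forms, C6-H6 breaks and C5-C9 breaks. A class here gathers steps in which the same bonds change; in this step a hydrogen-oxygen bond forms, a carbon-carbon bond breaks, a carbon-hydrogen bond breaks, two carbon-carbon single bonds become double bonds and a carbon-oxygen double bond becomes a single bond; its fellow members are steps that start from one molecule, from two public data sets, recomputed here. Of a structure only the changing bonds, and which of them have an atom in common, decide on membership; 10 non-hydrogen atoms is the largest member's size. The reactant is an aldehyde with a cyclopropyl group on its alpha carbon. O2 is doubly bonded to the carbonyl carbon C4, which carries one hydrogen and is joined to the methylene carbon C5. C5 is attached to C9, a ring carbon of a cyclopropane whose other two ring atoms are C6 and an unlabelled methylene carbon. C9 carries one hydrogen and the side chain; C6 carries two hydrogens, one of them H6. At the saddle point, O2, C4, C5, C9, C6 and H6 are the reacting atoms, and they form a ring of six atoms. The one molecule gives two neutral products. One is cyclopropene, `[CH:9]1=[CH:6]C1`, in which C9-C6 rises to a double bond and each of C6 and C9 bears one hydrogen. The other is vinyl alcohol, `[CH2:5]=[CH:4][OH:2]`, in which C4-C5 rises to a double bond, O2-C4 drops to a single bond, O2 bears the former H6 as a hydroxyl group, and C5 is a methylene end. On geometries from B3LYP-D3(BJ)/def2-SVP throughout: electronic energies in the gas phase, with barriers from the minimum at the reactant end of the path. -1.2 kcal/mol: by so much this step's barrier moves from B3LYP/def2-SVP, 72.3 kcal/mol, to B3LYP-D3(BJ)/def2-SVP, 71.1 kcal/mol. Its class, 32 steps computed alike, has a median of -0.8 kcal/mol for that change, with eight of ten from -1.2 kcal/mol to -0.2 kcal/mol: this step lies at the lower edge of that span. What carries over to a next step computed alike is the barrier at B3LYP/def2-SVP plus the class's median, with an allowance of 0.6 kcal/mol, as an estimate of the barrier at B3LYP-D3(BJ)/def2-SVP: eight of ten or more of the counted steps lay inside. Taken as it is, this step's barrier at B3LYP/def2-SVP misses the one at B3LYP-D3(BJ)/def2-SVP by 1.2 kcal/mol; with the median added it reads 71.5 kcal/mol and misses by 0.4 kcal/mol: within the allowance. This step is itself among the 32 steps counted.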